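The forecaster had the drawn structures of both sides and the bonds that change, and it had no number of the calculation. The step as drawn is `[c:5]1([O-:4])c(cc2OC3(Cc2c1C(C)(C)C)CCCCCCC3)C(C)(C)C.[CH3:6][Cl:9]>>C12(Oc3c(C2)c([c:5]([O:4][CH3:6])c(c3)C(C)(C)C)C(C)(C)C)CCCCCCC1.[Cl-:9]`.

In kind, the step is a halide displacement at carbon by an aryloxide.

In the substrate, O4 carries the formal negative charge and stands on C5, and both ring carbons beside C5 bear a tert-butyl group. The same molecule also holds an eight-membered carbon ring. In the chloromethane, C6 is bonded to Cl9. Between the two sides, O4-C6 forms and C6-Cl9 breaks, and chloride is the second product.

The forecaster pictured O4 attacking C6 from the back, with chloride leaving on the opposite side. It judged the anion a weak nucleophile for an oxygen anion. It reasoned that the charge should be spread into the ring and diluted by the alkyl framework. The forecaster expected the two tert-butyl groups to add to the height of the saddle point. It reasoned that the saddle point should lie above the separated species in electronic energy. It argued that bringing two molecules together should cost further free energy. The forecaster concluded that the barrier should be made up of both amounts. The forecaster expected a strong carbon-oxygen bond and a stable chloride anion to make the step release energy. It inferred that C6-Cl9 should be stretched only to a moderate extent at the saddle point. It reasoned that the tert-butyl groups should keep O4-C6 well above its final length.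

A neural network potential named OrbMol v2 provided both geometries and energies.

Gas-phase free energy (298 K and 1 atm, Grimme's treatment of low modes) is meant, measured from the isolated molecules, unless said otherwise.

For the attack of O4 on C6, the computation finds a 21.9 kcal/mol barrier. The blind guess of 18.5 kcal/mol for the barrier lies 3.4 kcal/mol under the calculated value. A single starting conformer lies behind the barrier.

The bonds come next, and GFN2-xTB gave charges and Wiberg bond orders. The saddle point carries an O4-C6 bond order of 0.38 at the saddle and a C6-Cl9 bond order of 0.48. On the ring side of O4, the computed structure has a C5-O4 bond order of 1.25. As for the two reacting molecules, the substrate has given up charge at the transition state, and the chloromethane has taken up charge at the saddle point.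

The chloromethane has C6-Cl9 of length 1.80 Å at the reactant end of the path, and the saddle point has C6-Cl9 at 2.24 Å in the transition state. The forecast of 2.13 Å for C6-Cl9 is 0.11 Å shorter than the calculated value.

For the new carbon-oxygen bond, the product shows O4-C6 measuring 1.44 Å at the product end, and the optimised saddle point shows O4-C6 at 2.01 Å at the transition state. The guess of 1.97 Å for O4-C6 is 0.04 Å shorter than the calculated value. The potential was trained to match ωB97M-V in def2-TZVPD.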